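Student: Starting from `C[C@@H:9]([OH:1])[CH2:8][C:5](N)=O>>C[CH:9]=[CH2:8].N[C:5](=O)[OH:1]`, what has to happen to the bonds, and how large is the barrier?

Tutor: C5-O1 has to form, and C8-C5 and C9-O1 have to break. A carbon-oxygen bond forms, a carbon-carbon bond breaks, a carbon-oxygen bond breaks and a carbon-carbon single bond becomes a double bond: this step and the other members of its class, steps that start from one molecule, taken from two public data sets and computed anew, share this pattern of bonds. For the class it counts which bonds change and which of them share an atom, nothing else in the molecule; no member has more than 10 non-hydrogen atoms. The reactant is a single open-chain molecule, an amide that carries a hydroxyl group on its carbon chain. C5 is the amide carbon: it bears the carbonyl oxygen and the amino group, and it is joined to C8. C8 is a methylene carbon with two hydrogens, and it links C5 to C9. C9 is a stereocentre: it bears O1 as its hydroxyl oxygen, a methyl group and one hydrogen. O1 and C5 are not bonded in the reactant; C9 and C8 lie between them. At the saddle point the reacting atoms O1, C9, C8 and C5 form a ring of four atoms. The one molecule gives two. In propene C9-C8 rises to a double bond, and the stereocentre at C9 is gone. In carbamic acid C5 bears O1 as a new hydroxyl group, beside its carbonyl oxygen and amino group. Measured from the minimum at the reactant end of the path, the two barriers share one level, B3LYP-D3(BJ)/def2-SVP in the gas phase, which also gave geometries and harmonic frequencies; in this class one molecule passes through the saddle point. Vibrations keep half a quantum each even at absolute zero: the zero-point energy; its change on the way to the saddle point goes into the barrier. This step's barrier goes from 73.4 kcal/mol in electronic energy to 70.3 kcal/mol with zero-point energy: by -3.1 kcal/mol. 325 steps counted for the class: a median correction of -3.1 kcal/mol, four in five between -4.3 kcal/mol and -2.0 kcal/mol; this step's correction lies inside that range. Taking 3.1 kcal/mol off the electronic barrier of each of these steps gave the one with zero-point energy to within 1.2 kcal/mol in at least four cases in five: the margin to keep. Applied here the rule yields 70.3 kcal/mol, the calculation 70.3 kcal/mol; that leaves 0.0 kcal/mol, which is inside the margin.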